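I start with the two molecules as drawn: `CS(=O)(=O)[N:3]=[N+:1]=[N-:5].CO[C:2]#[C:9]C>>CO[c:2]1[n:3](S(C)(=O)=O)[n:1][n:5][c:9]1C`. On the left stands the azide, a chain that runs N3, N1, N5. N3 carries the methylsulfonyl group. N1 is the middle nitrogen, with the formal plus charge. N5 is the end nitrogen, with the formal minus charge, and it carries no substituent. Next comes the alkyne. C2 carries the methoxy group through its oxygen. C9 carries a methyl group. Neither alkyne carbon has a hydrogen. The two alkyne carbons carry different groups, so I must read the connections with care.

N3-C2 forms. N5-C9 forms. So the sulfonyl-bearing nitrogen joins the methoxy-bearing carbon, and the bare end nitrogen joins the methyl-bearing carbon. The drawn product has a five-membered ring. Nothing leaves: every atom of both molecules ends up in that product. I commit to that reading and move on.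

As drawn, from left to right, this step is a 1,3-dipolar cycloaddition of an azide to an alkyne.

Now I list what is open. How high is the saddle point between these two ends? Does that number stay put when the method changes? Does it stay put when a solvent surrounds the molecules? How far down does the step lead? I need a convention before I can answer any of this. What follows is electronic energy at ωB97M-V/def2-TZVP on geometries from B3LYP-D3(BJ)/def2-SVP in the gas phase, with each barrier counted from the separated molecules, wherever nothing else is named.

For this saddle point the calculation gives a barrier that comes to 14.9 kcal/mol above the separated molecules, in electronic energy at ωB97M-V/def2-TZVP//B3LYP-D3(BJ)/def2-SVP in the gas phase. That is my working number.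

I keep the structures and change the method. One set of structures, the saddle point and the minima on both sides as optimised at B3LYP-D3(BJ)/def2-SVP, gives a barrier in electronic energy above the separated molecules in the gas phase of 7.3 kcal/mol at B3LYP-D3(BJ)/def2-SVP, 11.3 kcal/mol at B3LYP-D3(BJ)/def2-TZVP, 12.3 kcal/mol at M06-2X/6-31G(d), 7.9 kcal/mol at PBE0-D3(BJ)/def2-SVP and 14.9 kcal/mol at ωB97M-V/def2-TZVP. Now I take these values one at a time against a single yardstick. With B3LYP-D3(BJ)/def2-SVP as the reference, B3LYP-D3(BJ)/def2-TZVP//B3LYP-D3(BJ)/def2-SVP gives a barrier, counted from the separated molecules, that is 4.0 kcal/mol higher, in electronic energy in the gas phase. I go on to the next method, and with B3LYP-D3(BJ)/def2-SVP as the reference, M06-2X/6-31G(d)//B3LYP-D3(BJ)/def2-SVP gives a barrier, counted from the separated molecules, that is 5.0 kcal/mol higher, in electronic energy in the gas phase. I take one more method, and with B3LYP-D3(BJ)/def2-SVP as the reference, PBE0-D3(BJ)/def2-SVP//B3LYP-D3(BJ)/def2-SVP moves the barrier, counted from the separated molecules, by no more than 0.6 kcal/mol, in electronic energy in the gas phase: the two values count as about the same.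

Next I surround the same structures with a continuum solvent, using two solvents and two models for each. In the calculation, the barrier, counted from the separated molecules, rises by 2.8 kcal/mol on the way from the gas phase into a conductor-like polarizable continuum model of acetonitrile, at B3LYP-D3(BJ)/def2-SVP, in electronic energy. I switch the model, and the barrier, counted from the separated molecules, rises by 1.8 kcal/mol on the way from the gas phase into the SMD (solvation model based on density) continuum model of acetonitrile, at B3LYP-D3(BJ)/def2-SVP, in electronic energy. Then I change the solvent, and the barrier, counted from the separated molecules, rises by 1.6 kcal/mol on the way from the gas phase into a conductor-like polarizable continuum model of toluene, at B3LYP-D3(BJ)/def2-SVP, in electronic energy. The fourth combination remains, and the barrier, counted from the separated molecules, moves by 0.5 kcal/mol on the way from the gas phase into the SMD (solvation model based on density) continuum model of toluene, at B3LYP-D3(BJ)/def2-SVP, in electronic energy: the two values count as about the same.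

That leaves the far end of the path. The step has a reaction energy that comes to -63.0 kcal/mol between the minima at the two ends of the path, in electronic energy at ωB97M-V/def2-TZVP//B3LYP-D3(BJ)/def2-SVP in the gas phase. It also has a reaction energy that comes to -60.9 kcal/mol between the minima at the two ends of the path, in electronic energy at B3LYP-D3(BJ)/def2-SVP in the gas phase.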